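`COC[C:2]1=[CH:1][CH2:8][N:3]=[N:9][C@H:7]1c1ccccc1>>COC/[C:2]([CH:1]=[CH2:8])=[CH:7]\c1ccccc1.[N:3]#[N:9]`

`Cl[C:2]1=[CH:1][CH2:8][N:3]=[N:9][C@@H:7]1c1ccccc1>>Cl/[C:2]([CH:1]=[CH2:8])=[CH:7]\c1ccccc1.[N:3]#[N:9]`

Read from left to right, both reactions drawn here are of one class: each is a retro-Diels-Alder loss of dinitrogen from a 3,6-dihydropyridazine to a diene.

What stays the same in the methoxymethyl member and the chloro member is the skeleton that reacts: a six-membered ring of four carbons and two adjacent nitrogens. Going round it, C2 is double-bonded to C1, C1 is joined to the methylene carbon C8, C8 to N3, N3 is double-bonded to N9, N9 to C7, and C7 back to C2. In each member C7 carries a hydrogen and a phenyl ring. The drawn reaction breaks C8-N3 and C7-N9, the two carbon-nitrogen bonds of the ring, and no bond forms between atoms that were not already joined. N9-N3 rises to a triple bond. C8-C1 rises to a double bond, C2-C7 rises to a double bond, and C1-C2 drops to a single bond. The one group that is changed stands on C2: a methoxymethyl group, attached through its methylene carbon, in the methoxymethyl member, and a chlorine atom in the chloro member. C2 is an end of neither breaking bond. It stands next to C7, which loses its bond to N9, and it is itself an end of C2-C7 and C1-C2. The products are dinitrogen, from N3 and N9, and an open-chain diene along C8, C1, C2 and C7, with a terminal methylene at C8, the phenyl ring on C7 and the varied group on C2.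

All barriers here come from one level, B3LYP-D3(BJ)/def2-SVP, in the gas phase; both members' barriers are counted from the reactant at its lowest located minimum; which barrier is the lower is said only for gaps over 1.0 kcal/mol; both kinds of energy are asked on one set of geometries, optimised at B3LYP-D3(BJ)/def2-SVP, with the harmonic frequencies from there; a free energy here means 298.15 K and an ideal gas at 1 atm for every molecule.

For the methoxymethyl member the barrier in electronic energy is 7.7 kcal/mol, for the chloro member it is 7.5 kcal/mol; the gap, 0.2 kcal/mol, is too close to call.

In free energy the calculation gives 7.2 kcal/mol for the methoxymethyl member and 5.7 kcal/mol for the chloro member: the two lie 1.5 kcal/mol apart, and the chloro member has the lower barrier.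

From electronic energy to free energy the methoxymethyl member's barrier moves by -0.5 kcal/mol and the chloro member's by -1.8 kcal/mol; taken as the chloro member's barrier less the methoxymethyl member's, the gap is -0.2 kcal/mol in electronic energy and -1.5 kcal/mol in free energy, a move of 1.3 kcal/mol.

Across 315 counted pairs of 253 reactions in this class, the median size of a barrier's move is 1.8 kcal/mol, that of a gap's move 0.4 kcal/mol; 0.7 kcal/mol or less holds for eight of ten gaps; 144 of the pairs have a gap that is called in electronic energy: in free energy the order is kept in 120 of these, turned round in none and too close to call in 24; this pair is among those counted.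

Should a further pair of this class come up, what the gap is in electronic energy serves as the estimate in free energy, and 0.7 kcal/mol is what eight of ten keep within; a single barrier is another matter: its median move, 1.8 kcal/mol, is at least twice the gap's, 0.4 kcal/mol; these numbers leave aside how near the harmonic treatment comes to the truth.

The gap of this pair moves by 1.3 kcal/mol, which lies beyond the 0.7 kcal/mol of eight in ten; and an order that cannot be called in electronic energy is called in free energy: the lower barrier is the chloro member's.

How often such an estimate holds was counted on some computed cases of the class; for further cases it may hold less often.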